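Which bonds have to be made and broken in `C[SiH:6](C)[CH2:3][C:4](C=O)=[O:9]>>C[SiH:6](C)[O:9][C:4](C=O)=[CH2:3]`? Si6-O9 has to form and Si6-C3 has to break.

As drawn, from left to right, this step is a 1,3-shift of a silyl group from carbon to oxygen.

What is the molecule on the left? `C[SiH:6](C)[CH2:3][C:4](=[O:9])C=O` is an open chain with a silicon atom at one end and a formyl group at the other. The chain runs from Si6 through the methylene carbon C3 to the ketone carbon C4, and O9 is the oxygen of that ketone. The formyl group stands directly on C4, so the molecule holds two carbonyl groups on adjacent carbons.

What is the molecule on the right? `[CH2:3]=[C:4](C=O)[O:9][SiH:6](C)C` is a silyl enol ether that also carries a formyl group. Si6 is now joined to O9, O9 is joined to C4, and C4 carries a double bond to C3, a methylene end. The same atoms stand on both sides of the arrow, and neither molecule carries a formal charge.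

What does each reacting atom bear? Si6 bears two methyl groups and one hydrogen in both molecules, and its fourth neighbour is C3 on the left and O9 on the right. C3 bears two hydrogens in both molecules. C4 bears no hydrogen: its three neighbours are C3, O9 and the formyl carbon, on both sides. O9 has C4 as its one neighbour on the left and gains Si6 as a second on the right.

What becomes of the bonds between these atoms? As drawn, C3-C4 rises to a double bond. C4-O9 drops to a single bond. Neither of these two counts among the bonds formed or broken, as each joins the same two atoms on both sides.

What stays as it is? The two methyl groups, the silicon-hydrogen bond and the formyl group are drawn alike on both sides. The formyl carbon is joined to C4 by a single bond in both molecules. Si6 stands at one end of the three-atom unit C3-C4-O9 on the left and at the other end of it on the right.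

Energies are electronic, at B3LYP-D3(BJ)/def2-SVP in the gas phase, counted from the minimum at the reactant end of the path; how far a bond has come means the share made of its change in Wiberg bond order between the path's two ends. The step has a barrier of 35.6 kcal/mol and a reaction energy of -10.8 kcal/mol. The saddle point has Si6-O9 at 2.02 Å (bond order 0.37) and Si6-C3 at 2.28 Å (bond order 0.36).

The 171 steps of its class, computed alike, have a median of 54% for how far the two forming and breaking bonds have come at the saddle point, and eight of ten lie between 52% and 55%; here it is 51% on the mean: this step lies at the lower edge of that span, within a point of its end. These steps split at their median reaction energy, -7.8 kcal/mol: the more downhill half has its saddle points at a median of 53%, the other half at 55%: in this class the bonds have come less far at the saddle points of the more downhill steps; this step is of the more downhill half. Its class beside two others computed alike, in the order of their median reaction energies; each gives that median and the median of how far the bonds have come at the saddle points: an epoxidation of an alkene by a peracid (the Prilezhaev reaction), 179 steps: -53.6 kcal/mol, 27%; a Diels-Alder reaction of a 2-pyrone with an alkene, 181 steps: -14.4 kcal/mol, 40%; this step's class, 171 steps: -7.8 kcal/mol, 54%. A next step of this step's class has 2 points to allow for around the class's median: eight of ten or more of its steps keep within that; less far the more downhill that next step is. At the more reliable ωB97M-V/def2-TZVP the median reaction energy for the Diels-Alder reaction of a 2-pyrone with an alkene would be about -21 kcal/mol in place of -14.4 kcal/mol.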